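Which groups sit on the reacting atoms? In `O=c1o[cH:7][cH:4][cH:2][c:1]1Cl`, C1 carries the chlorine and is bonded to the carbonyl carbon, while C7 carries a hydrogen and is bonded to the ring oxygen. In `C1CC1[C:6]#[CH:9]`, C6 carries the cyclopropyl group and C9 carries a hydrogen. The step as drawn is `O=c1o[cH:7][cH:4][cH:2][c:1]1Cl.C1CC1[C:6]#[CH:9]>>O=C1O[C@H:7]2[CH:4]=[CH:2][C@:1]1(Cl)[CH:9]=[C:6]2C1CC1`. The step drawn here, read from left to right, is a Diels-Alder reaction of a 2-pyrone with an alkyne. Two bonds form in it, C1-C9 and C7-C6.

What might this cost? The forecaster reasoned that the two ends of the diene are polarised in complementary ways and that the alkyne pairs with them favourably. It argued that the ring must sacrifice a stabilisation of its own, and it judged the alkyne only weakly activated. The forecaster concluded that these costs would weigh against the electronic match. For the end of the path, the forecaster reasoned that the change in bonding should release much energy, and it thought the lost delocalisation and the new bridge would take back a share.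

What has to be fixed before any number means anything? The convention does: what follows is electronic energy at ωB97M-V/def2-TZVP on geometries from B3LYP-D3(BJ)/def2-SVP in the gas phase wherever nothing else is named, with each barrier counted from the separated molecules. The calculation finds a barrier of 22.1 kcal/mol in electronic energy above the separated molecules at ωB97M-V/def2-TZVP//B3LYP-D3(BJ)/def2-SVP in the gas phase. On the height of the saddle point, the blind forecast of 27.0 kcal/mol for the barrier in electronic energy above the separated molecules at ωB97M-V/def2-TZVP//B3LYP-D3(BJ)/def2-SVP in the gas phase lies 4.9 kcal/mol over the calculated value.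

Is that the only number worth quoting? Next comes a barrier of 22.8 kcal/mol in electronic energy with zero-point energy above the separated molecules at ωB97M-V/def2-TZVP//B3LYP-D3(BJ)/def2-SVP in the gas phase. Enthalpy brings a barrier of 22.3 kcal/mol in enthalpy above the separated molecules at ωB97M-V/def2-TZVP//B3LYP-D3(BJ)/def2-SVP in the gas phase. Free energy brings a barrier of 35.6 kcal/mol in free energy (harmonic, 1 atm) above the separated molecules at ωB97M-V/def2-TZVP//B3LYP-D3(BJ)/def2-SVP in the gas phase.

What of the soft vibrations? The treatment of low modes after Grimme gives each vibration an entropy between that of a harmonic oscillator and that of a free rotor, the softer vibrations lying closer to the rotor, while zero-point energy and enthalpy stay harmonic. That treatment yields a barrier of 36.3 kcal/mol in free energy (low modes after Grimme, 1 atm) above the separated molecules at ωB97M-V/def2-TZVP//B3LYP-D3(BJ)/def2-SVP in the gas phase.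

The standard state remains to be asked about. The harmonic treatment then yields a barrier of 33.7 kcal/mol in free energy (harmonic, 1 M) above the separated molecules at ωB97M-V/def2-TZVP//B3LYP-D3(BJ)/def2-SVP in the gas phase. The treatment after Grimme then yields a barrier of 34.5 kcal/mol in free energy (low modes after Grimme, 1 M) above the separated molecules at ωB97M-V/def2-TZVP//B3LYP-D3(BJ)/def2-SVP in the gas phase.

How much hangs on the functional and the basis set? With the saddle point and the minima on both sides kept as optimised at B3LYP-D3(BJ)/def2-SVP, the barrier in electronic energy above the separated molecules in the gas phase comes to 18.3 kcal/mol at B3LYP-D3(BJ)/def2-SVP, 27.1 kcal/mol at B3LYP/6-31G(d), 19.7 kcal/mol at M06-2X/6-31G(d), 21.8 kcal/mol at ωB97X-D/def2-SVP and 22.1 kcal/mol at ωB97M-V/def2-TZVP. One comparison runs like this: set against B3LYP-D3(BJ)/def2-SVP, B3LYP/6-31G(d)//B3LYP-D3(BJ)/def2-SVP raises the barrier, counted from the separated molecules, by 8.8 kcal/mol, both in electronic energy in the gas phase. A second reads as follows: set against B3LYP-D3(BJ)/def2-SVP, M06-2X/6-31G(d)//B3LYP-D3(BJ)/def2-SVP raises the barrier, counted from the separated molecules, by 1.4 kcal/mol, both in electronic energy in the gas phase. In the third, set against B3LYP-D3(BJ)/def2-SVP, ωB97X-D/def2-SVP//B3LYP-D3(BJ)/def2-SVP raises the barrier, counted from the separated molecules, by 3.5 kcal/mol, both in electronic energy in the gas phase.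

Where does the step lead? The path closes with a reaction energy in electronic energy between the minima at the two ends of the path at ωB97M-V/def2-TZVP//B3LYP-D3(BJ)/def2-SVP in the gas phase that comes to -33.2 kcal/mol. Beside it stands a reaction energy in electronic energy between the minima at the two ends of the path at B3LYP-D3(BJ)/def2-SVP in the gas phase that comes to -28.2 kcal/mol. The separate molecules yield a reaction energy in electronic energy between the separate, relaxed molecules of the two sides at ωB97M-V/def2-TZVP//B3LYP-D3(BJ)/def2-SVP in the gas phase that comes to -38.7 kcal/mol. The blind forecast of -32.0 kcal/mol for the reaction energy in electronic energy between the separate, relaxed molecules of the two sides at ωB97M-V/def2-TZVP//B3LYP-D3(BJ)/def2-SVP in the gas phase lies 6.7 kcal/mol over the calculated value.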